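Let us begin with what the forecaster could see and what it could not. It had the two drawn structures, the list of bonds that change, the level, the medium and the questions; no computed number was on the board. We have the same drawings in front of us: partner A is `C=C[C:1]#[N+:6][O-:8]`, which bears C1, N6 and O8, and partner B is `[CH2:2]=[CH:5]COC`, which bears C2 and C5. Written out with labels, the reaction is `C=C[C:1]#[N+:6][O-:8].COC[CH:5]=[CH2:2]>>C=C[C:1]1=[N:6][O:8][CH2:2][C@@H:5]1COC`. C1 carries a vinyl group and sits at one end of the three-atom unit C1, N6, O8, with a formal positive charge on N6 and a formal negative charge on O8. C5 is the inner alkene carbon and bears the methoxymethyl group, while C2 is the methylene end. C1-C5 forms and O8-C2 forms, so a five-membered ring closes in the product.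

Now the reasoning from the drawings alone. The forecaster reasoned that the vinyl group on C1 conjugates with the triple bond and that this should ease the meeting with a plain alkene. It thought that the enthalpic cost would be small, and it reasoned that the entropy lost in joining two molecules would make up the remainder of the barrier. For the geometry, the forecaster argued that carbon-carbon bonding reaches further out than carbon-oxygen bonding, so it expected C1-C5 to be the shorter of the two contacts at the saddle point. The forecaster judged that the reaction should release a great deal of free energy, and it concluded that the transition state would therefore be early.

We turn to the optimised saddle point, where the reacting atoms form a ring of five. Its carbon-carbon contact comes out as a C1-C5 distance of 2.22 Å at the transition state. The forecast of 2.20 Å for C1-C5 was 0.02 Å too short, which counts as a hit. On the other side of the ring we find an O8-C2 distance of 2.28 Å. For this contact, the forecast of 2.42 Å for O8-C2 was 0.14 Å too long, which counts as a hit.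

How far have the bonds come? A word on definitions before we answer: charges are IAO charges and bond orders are Wiberg bond orders in the IAO basis, at B3LYP-D3(BJ)/def2-SVP. On that scale, C1-C5 has covered 31% of the way to its product bond order at the transition state, and O8-C2 has covered 26% of the way to its product bond order. Averaged over the pair, the two forming bonds have made 29% of their change in bond order on average. As to where the saddle point lies along the way, the blind forecast that the transition state would be early holds: the transition state is early.

That leaves the height. Our convention goes on the board once: energies are given in free energy (low modes after Grimme, 1 atm) at ωB97M-V/def2-TZVP//B3LYP-D3(BJ)/def2-SVP in the gas phase, unless something else is named, and a barrier is counted from the complex of the two partners. We can first look at how the cost is built up from the two fragments: the 20.1 kcal/mol of electronic energy to distort partner A, the 6.4 kcal/mol of electronic energy to distort partner B and the electronic interaction energy of -17.5 kcal/mol between them add up to the barrier of 9.0 kcal/mol in electronic energy above the separated molecules at B3LYP-D3(BJ)/def2-SVP in the gas phase. For the quantity we asked about, the calculation arrives at a 21.8 kcal/mol barrier in free energy (low modes after Grimme, 1 atm) above the complex of the two partners at ωB97M-V/def2-TZVP//B3LYP-D3(BJ)/def2-SVP in the gas phase. Set against that figure, the blind forecast of 16.5 kcal/mol for the barrier in free energy (low modes after Grimme, 1 atm) above the complex of the two partners at ωB97M-V/def2-TZVP//B3LYP-D3(BJ)/def2-SVP in the gas phase was 5.3 kcal/mol too low.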